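Which bonds have to be made, and which have to be given up, in `C[C:7](Cl)=[C:3]=O.BrC=[C:9]=[O:2]>>C[C@:7]1(Cl)[C:3](=O)[O:2]/[C:9]1=C\Br`? C7-C9 forms and C3-O2 forms. C7-C3 drops to a single bond, and C9-O2 drops to a single bond. As drawn, from left to right, this step is a [2+2] cycloaddition of two ketenes to a 4-alkylidene beta-lactone (the diketene type).

What can be checked on the structures alone? In the left partner, C7 carries a methyl group and a chlorine atom and is doubly bonded to C3, and C3 is doubly bonded to its own oxygen. In the right partner, C9 is doubly bonded to O2 and also doubly bonded to a carbon that bears bromine and one hydrogen. Now the right-hand side of the drawing. C7 still carries the methyl group and the chlorine atom, and it is now bonded to C9 as well as to C3. C3 keeps its own oxygen as a carbonyl group and is bonded to O2. C9 is bonded to C7 and to O2, and it keeps its double bond to the carbon that bears bromine. Going round from C7 leads to C3, then O2, then C9, and back to C7. The product as drawn holds a four-membered ring. The methyl group, the chlorine and the bromine all stay on the atoms that carried them.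

That much the drawing settles, and a careful reader stops there and asks what it leaves open. Where on the path does the transition state lie? How high does the energy stand there? Do the two new bonds change together, or one after the other? None of this can be read off the structures, and each question needs its number.

Two measures serve for the bonds, length and bond order, and the bond orders are of Wiberg's kind, in the IAO basis. What follows is electronic energy at B3LYP-D3(BJ)/def2-SVP in the gas phase wherever nothing else is named, with each barrier counted from the complex of the two partners.

The atoms to watch are C7 and C9, and C3 and O2. How far apart do they stand near the reactant end of the stretch? 1% into the stretch of the path in which the bonds change, the electronic energy at B3LYP-D3(BJ)/def2-SVP in the gas phase stands at 6.8 kcal/mol above the complex of the two partners; C7-C9 is 2.44 Å long (bond order 0.09), C3-O2 is 2.89 Å long (0.02).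

The next thing to know is where the summit of the path stands. The transition state lies at 31% of the stretch of the path in which the bonds change. How is that place to be graded? Judged by how far the bond changes have come, the transition state is early.

How high is that summit, and does the answer depend on one method alone? The calculation gives a barrier of 15.8 kcal/mol in electronic energy above the complex of the two partners at B3LYP-D3(BJ)/def2-SVP in the gas phase, and a second look gives a barrier of 16.7 kcal/mol in electronic energy above the complex of the two partners at ωB97M-V/def2-TZVP//B3LYP-D3(BJ)/def2-SVP in the gas phase.

What do the same two pairs of atoms look like at the summit? 31% into the stretch of the path in which the bonds change, the electronic energy at B3LYP-D3(BJ)/def2-SVP in the gas phase stands at 15.8 kcal/mol above the complex of the two partners; C7-C9 is 1.75 Å long (bond order 0.59), C3-O2 is 2.66 Å long (0.08). The point at 31% of that stretch is not the path's end: its energy stands 47.0 kcal/mol above the minimum at the product end of the path. The step comes with a -31.2 kcal/mol reaction energy in electronic energy between the minima at the two ends of the path at B3LYP-D3(BJ)/def2-SVP in the gas phase.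

Which of the two new bonds has come further at the transition state? At the transition state, C7-C9 is further along than C3-O2. How many stages does the path have? The path runs in one stage. And over the whole path, do the two new bonds change together, or one after the other? Along the path C3-O2 lags behind C7-C9.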